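Begin with the rings, and you will find a benzene ring, a pyridine ring and a tetrahydropyran ring. A single bond joins the benzene to the pyridine at the carbon opposite the pyridine nitrogen, and an amide link joins the benzene to the saturated ring. `c1nccc(c1)-c1cc(c(cc1)N)N[C:6]([CH:7]1[CH2:1][CH2:2][O:5][CH2:3][CH2:4]1)=O` Behind the structures and energies stands the neural network potential OrbMol v2. Look at the benzene: it carries a free amino group, and on the neighbouring carbon sits the amide nitrogen. That nitrogen is bonded to the carbonyl carbon C6, and C6 is bonded to C7 of the saturated ring. The pyridine stands opposite the free amino group.

What moves here? The step is a tetrahydropyran ring leaving its chair. Walk around it and you pass C7-C1-C2-O5-C3-C4, then return to C7. O5 lies opposite C7, and C7 carries the ring's only substituent, while C1, C2, C3 and C4 carry hydrogens alone. The drawing leaves the ring's shape open, and you have to ask about it.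

Which chair do you start from? The chair is the one in which C6 on C7 is equatorial. Where does the ring go? A chair stands at the start and a twist-boat at the end. How far does the pucker travel? The total pucker of the ring goes from 0.57 Å in the chair to 0.59 Å in the transition state and to 0.78 Å in the twist-boat. The scale is gas-phase electronic energy, from the starting form, except where stated. Climbing out of the chair costs you a 10.7 kcal/mol barrier in electronic energy. The barrier comes from one starting conformer. On the free energy scale, you read a barrier of 10.3 kcal/mol in free energy at 298 K, low modes after Grimme. The potential mimics ωB97M-V/def2-TZVPD. Where does the climb leave you? The second minimum sits 5.9 kcal/mol above the first in electronic energy. What holds the ring in the twist-boat? You find a barrier of 4.8 kcal/mol in electronic energy for the way back. And the overall balance? The free energy of the step at 298 K comes to 5.5 kcal/mol. Other ways out of this chair, and the other chair, were not computed.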